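Which bonds change in the step `c1ccc([C:8]2=[CH:3][C@H:2]3O[C@@H:1]2[CH:7]=[CH:4]3)nc1>>o1[cH:1][cH:7][cH:4][cH:2]1.c1ccc([C:8]#[CH:3])nc1`, and how high is its barrier? As drawn, from left to right, this step is a retro-Diels-Alder loss of an alkyne from a 7-oxanorbornadiene to a furan.

C1-C8 and C2-C3 have to break, and no bond forms between atoms that are unbonded in the reactant. Three bonds gain order and one loses it: C1-C7 rises to a double bond, C4-C2 rises to a double bond, C3-C8 rises to a triple bond, and C7-C4 drops to a single bond.

The reactant is a bridged bicycle with C1 and C2 as its bridgeheads. Each bridgehead bears one hydrogen, and one oxygen atom links the two. Two carbon bridges also run between them. In one, C7 stands on C1 and C4 on C2, and C7-C4 is a double bond. In the other, C8 stands on C1 and C3 on C2, and C3-C8 is a double bond. The six carbons make up a six-membered ring, and each carbon bridge closes a five-membered ring with the oxygen. C7, C4 and C3 each bear one hydrogen. C8 bears a pyridine ring instead, attached through the ring carbon next to the ring nitrogen. C1-C8 thus joins a bridgehead to the carbon with the pyridine ring, and C2-C3 joins the other bridgehead to a carbon with hydrogen.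

The oxygen, C1, C7, C4 and C2 come away as furan, with one hydrogen on each of its four carbons. C8 and C3 come away as a terminal alkyne, with the pyridine ring on C8 and hydrogen on C3.

The geometries come from B3LYP-D3(BJ)/def2-SVP; the barriers, electronic energies in the gas phase, count from the reactant at its lowest located minimum. This step's barrier reads 37.6 kcal/mol at M06-2X/def2-TZVP and 41.4 kcal/mol at ωB97M-V/def2-TZVP, a move by +3.8 kcal/mol. Its class, 193 steps computed alike, has a median of +3.8 kcal/mol for that change, with eight of ten from +3.3 kcal/mol to +4.4 kcal/mol: this step lies inside that span. What to allow for on a next step of this class computed alike: 0.6 kcal/mol around the barrier at M06-2X/def2-TZVP with the class's median added, as in eight of ten or more of these steps. For this step too the sum came within the allowance: 41.4 kcal/mol, 0.0 kcal/mol from its barrier at ωB97M-V/def2-TZVP; with nothing added the two barriers lie 3.8 kcal/mol apart; this step is one of the 193 steps counted.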